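The forecaster thought of the chain as one conjugated system, running from the ketone oxygen out to the methylene end.

The step as drawn is `CN(C)C(=O)[C:4](/[CH:3]=[CH:7]\[CH:5]=[CH2:1])=[O:9]>>CN(C)C(=O)[C:4]1=[CH:3][CH:7]=[CH:5][CH2:1][O:9]1`.

The step drawn here, read from left to right, is a 6 pi electrocyclic ring closure.

What do the structures show? C4 carries the ketone oxygen O9 and also the carbonyl carbon of the dimethylamide group. From C4 the chain runs through C3, C7 and C5 to the methylene end C1. The bond C1-O9 forms and closes a ring. The product ring has six members, five carbons and one oxygen. C3-C4 and C5-C7 rise to double bonds, whereas C1-C5, C7-C3 and C4-O9 drop to single bonds.

What should the closure cost? The forecaster reasoned that the cost would lie in lost conjugation as the chain folds, in pyramidalization at C1 and in bending the chain into a helical shape. The forecaster assumed that no isomerization cost would hide in the step. The dimethylamide group was thought to make O9 a somewhat poorer donor toward C1, which would raise the barrier slightly. The forecaster judged that closure through oxygen would be easier than an all-carbon closure. From these considerations the forecaster inferred a figure for the barrier.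

What should the transition state look like? The forecaster expected a reaction close to thermoneutral. It reasoned that the transition state would then sit roughly midway. The forecaster reasoned that C1-O9 should remain clearly stretched beyond its final length at that point. From this the forecaster concluded that the transition state would be central.

How high is the barrier in the calculation? For the energies that come next, the level is ωB97M-V/def2-TZVP//B3LYP-D3(BJ)/def2-SVP in the gas phase and the energies are given in electronic energy, unless something else is named; a barrier is counted from the reactant at its lowest located minimum. Closing the ring takes a 20.5 kcal/mol barrier in electronic energy above the reactant at its lowest located minimum at ωB97M-V/def2-TZVP//B3LYP-D3(BJ)/def2-SVP in the gas phase. The blind forecast of 23.0 kcal/mol for the barrier in electronic energy above the reactant at its lowest located minimum at ωB97M-V/def2-TZVP//B3LYP-D3(BJ)/def2-SVP in the gas phase was 2.5 kcal/mol too high.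

And where does the step end up in energy? Across the whole step the calculation has a reaction energy in electronic energy between the separate, relaxed molecules of the two sides at ωB97M-V/def2-TZVP//B3LYP-D3(BJ)/def2-SVP in the gas phase that comes to -2.2 kcal/mol.

How long is the new bond at the top of the barrier? The optimised structures have C1-O9 at 1.44 Å at the product end of the path and C1-O9 at 1.96 Å at the transition state. The forecast of 2.05 Å for C1-O9 was 0.09 Å too long, which counts as a hit.

What happens to the charges on the two atoms that meet? Bond orders are Wiberg bond orders in the IAO basis and charges are IAO charges, at B3LYP-D3(BJ)/def2-SVP. The methylene carbon carries -0.24 e on C1 at the reactant end of the path and -0.11 e on C1 at the transition state. The ketone oxygen carries -0.41 e on O9 at the reactant end of the path and -0.38 e on O9 at the transition state.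

Does anything interrupt the way from reactant to product? The path runs in one stage.

How far have the bonds come at the transition state? C1-O9 stands at 40% of its change in bond order at the transition state. The new bond appears as C1-O9 with a bond order of 0.40. Along the chain the calculation has C5-C7 with a bond order of 1.43, C3-C4 with a bond order of 1.32 and C1-C5 with a bond order of 1.41. Beside them stand C7-C3 with a bond order of 1.40 and C4-O9 with a bond order of 1.49.

The blind forecast that the transition state would be central does not hold: this is an early transition state.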